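How does the silyl group travel along the chain in `Fc1c(F)c(F)c(/[CH:8]=[CH:1]\[CH2:3][SiH3:2])c(F)c1F>>Fc1c(F)c(F)c([C@@H:8]([CH:1]=[CH2:3])[SiH3:2])c(F)c1F`, and what does the trip cost?

Start with what is drawn. On the left, Si2 carries three hydrogens and sits on the methylene carbon C3. C3 is joined to C1, and C1 is double-bonded to C8, which holds the pentafluorophenyl ring. On the right, Si2 sits on C8, and C8 keeps the ring.

The step drawn here, read from left to right, is a 1,3-silyl shift of an allylsilane.

So Si2-C8 forms and Si2-C3 breaks in the same step. C3-C1 rises to a double bond, and C1-C8 drops to a single bond. Does silicon let go of C3 as it reaches C8, or does one bond run ahead of the other? How high is the pass between the two sides?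

Take the distances. The bond to be broken starts with an Si2-C3 distance of 1.90 Å at the reactant end of the path, and the new bond ends with an Si2-C8 distance of 1.92 Å at the product end of the path. Between them, the optimised structure has 2.37 Å for Si2-C8 and 2.42 Å for Si2-C3 at the transition state.

How far has each bond come? The charges are IAO charges and the bond orders are of Wiberg's kind, in the IAO basis, at B3LYP-D3(BJ)/def2-SVP. The same structure has Si2-C8 with a bond order of 0.23 at the transition state and Si2-C3 with a bond order of 0.21. Si2-C3 has covered 77% of the way to its product bond order, while Si2-C8 has covered 24% of the way to its product bond order. Along the path Si2-C3 changes before Si2-C8. Even so, along the path the bonds change in one stage, and the transition state is central.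

What happens to the charge on the silicon on the way? The migrating centre shows a charge of 0.64 e on Si2 at the reactant end of the path and a charge of 0.74 e on Si2 at the transition state. The receiving carbon shows a charge of -0.17 e on C8 at the reactant end of the path and a charge of -0.29 e on C8 at the transition state.

Now the cost. Unless something else is named, an energy here is an electronic energy at ωB97M-V/def2-TZVP on geometries from B3LYP-D3(BJ)/def2-SVP in the gas phase, and a barrier is counted from the reactant at its lowest located minimum. The calculation gives a barrier of 47.9 kcal/mol in electronic energy above the reactant at its lowest located minimum at ωB97M-V/def2-TZVP//B3LYP-D3(BJ)/def2-SVP in the gas phase. And where does the step end? It closes with a reaction energy in electronic energy between the separate, relaxed molecules of the two sides at ωB97M-V/def2-TZVP//B3LYP-D3(BJ)/def2-SVP in the gas phase that comes to 3.2 kcal/mol.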